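How far along its path does the saddle point of the step `C[N-:6][N+:3]#[C:8]C(F)(F)F.CS(=O)(=O)[C:1](C)=[CH2:4]>>CS(=O)(=O)[C@@:1]1(C)[N:6](C)[N:3]=[C:8](C(F)(F)F)[CH2:4]1` lie, and where does that place it among the steps of its class?

Two bonds have to be made, C8-C4 and N6-C1, and every atom of both molecules stays in the product. C8-N3 drops to a double bond, and C4-C1 drops to a single bond. As drawn, from left to right, this step is a 1,3-dipolar cycloaddition of a nitrile imine to an alkene.

The nitrile imine is `C[N-:6][N+:3]#[C:8]C(F)(F)F`. Its reacting atoms run in a chain of three, N6, N3 and C8. N6 carries the formal negative charge and a methyl group. N3 carries the formal positive charge and has two neighbours, N6 and C8. C8 is triply bonded to N3 and bears a trifluoromethyl group.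

The alkene is `[CH2:4]=[C:1](C)S(C)(=O)=O`, and its reacting atoms are the two carbons of the double bond, C1 and C4. C4 is a methylene end with two hydrogens. C1 has no hydrogen: it bears a methyl group and a methylsulfonyl group, whose sulfur is bonded directly to C1 and also holds two oxygens and a second methyl group.

The new bonds pair the methylene end C4 with the carbon end C8 of the chain, and C1, with its two groups, with the methylated nitrogen N6. The product `C[N:6]1[N:3]=[C:8](C(F)(F)F)[CH2:4][C@@:1]1(C)S(C)(=O)=O` holds a ring of five atoms, running C1, N6, N3, C8, C4 and back to C1. Its two nitrogens are neighbours, and it carries no formal charges. In this ring N3 and C8 share the double bond, and C8 keeps the trifluoromethyl group. N6 keeps its methyl group, and C4 is a ring methylene. C1 is now a stereocentre, bonded to N6, C4, the methyl group and the methylsulfonyl group.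

At the saddle point the reacting atoms form a ring of five atoms. What remains is how far the two forming bonds, C8-C4 and N6-C1, have come at that point of the path followed down to both ends.

At B3LYP-D3(BJ)/def2-SVP in the gas phase: electronic energies, counted from the complex of the two partners; a bond's progress is the share made of its change in Wiberg bond order between the path's two ends. 4.5 kcal/mol up to the saddle point, -60.6 kcal/mol from end to end of the path. The saddle point in numbers: C8-C4 2.24 Å (bond order 0.27) and N6-C1 2.55 Å (bond order 0.16). There the two forming bonds have come 20% of their way on the mean; in its class, 292 steps computed alike, the median is 23% and eight of ten lie between 19% and 26%: this step lies at the lower edge of that span, within a point of its end. Up to a reaction energy of -56.1 kcal/mol, their median, these steps make up the more downhill half, with saddle points at a median of 22%; the other half at 25%: in this class the bonds have come less far at the saddle points of the more downhill steps; this step is of the more downhill half. Three classes, computed alike and ordered by their median reaction energies, each with that median and, behind it, the median of how far the bonds have come at its saddle points: this step's class, 292 steps: -56.1 kcal/mol, 23%; a [3,3]-sigmatropic rearrangement of an allylic cyanate or thiocyanate to an isocyanate or isothiocyanate, 168 steps: -29.7 kcal/mol, 38%; a loss of carbon monoxide from a furan-2,3-dione to an alpha-oxoketene, 328 steps: +19.0 kcal/mol, 68%. Eight of ten or more of the steps of this step's class keep within 4 points of its median; allow for as much on a next step of the class; less far the more downhill that next step is.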